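I start with what is drawn. One partner is a ketene with a halogen on its terminal carbon: `O=[C:5]=[CH:6]Cl` in the chloro member, `O=[C:5]=[CH:6]F` in the fluoro member. The other partner is the same in both, `C[Si](C)(C)OC[CH:7]=[O:3]`, an aldehyde with a silyloxymethyl group on its carbonyl carbon C7. I name the reacting atoms: C5 and C6 of the ketene, C7 and O3 of the aldehyde. C6-C7 forms. C5-O3 forms. C6-C5 drops to a single bond, and C7-O3 drops to a single bond. The product, `C[Si](C)(C)OC[C@@H]1OC(=O)[C@@H]1Cl` in the chloro member, has a four-membered ring.

Now I fix the position of the change. Chlorine or fluorine stands on C6, an atom that gets a new bond. Nothing else differs.

What should the halogen do? From the structures, the forecaster pictured negative charge building up on C6 at the transition state. It reasoned that fluorine would be poor at accommodating that charge. It thought that the lone pairs of fluorine would repel that density. The forecaster expected chlorine to stabilise such charge much better. It concluded that the chloro member would have the lower barrier. The forecaster also guessed a size for the gap between the two barriers.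

What follows is electronic energy at ωB97M-V/def2-TZVP on geometries from B3LYP-D3(BJ)/def2-SVP in the gas phase wherever nothing else is named, with each barrier counted from the separated molecules. The blind forecast that the chloro member would have the lower barrier does not hold: the barrier in electronic energy above the separated molecules at ωB97M-V/def2-TZVP//B3LYP-D3(BJ)/def2-SVP in the gas phase for the chloro member, 15.7 kcal/mol, is higher than that for the fluoro member, 10.1 kcal/mol. On the size of that gap, the blind forecast of 2.0 kcal/mol for the gap by which the chloro member would lie below the other, both barriers taken in electronic energy above the separated molecules at ωB97M-V/def2-TZVP//B3LYP-D3(BJ)/def2-SVP in the gas phase, came out 7.6 kcal/mol too large. I carry one fact forward: the barrier in electronic energy above the separated molecules at ωB97M-V/def2-TZVP//B3LYP-D3(BJ)/def2-SVP in the gas phase of the chloro member lies 5.6 kcal/mol above that of the fluoro member.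

Now I look inside each transition state, one bond at a time. By bond order is meant the Wiberg bond order in the IAO basis, at B3LYP-D3(BJ)/def2-SVP. The halogen stands on C6. The bond to ask about next is C6-C7, the new bond at that very atom. The share of its change in bond order that C6-C7 has made at the transition state of the fluoro member, 24%, and that at the transition state of the chloro member, 26%, are about the same. I move to the other forming bond, C5-O3, at the central ketene carbon. The share of its change in bond order that C5-O3 has made at the transition state of the fluoro member, 34%, is smaller than that at the transition state of the chloro member, 42%.

Then the two bonds as a pair. The two forming bonds have made 29% of their change in bond order on average at the transition state of the fluoro member, and the two forming bonds have made 34% of their change in bond order on average at the transition state of the chloro member. The transition state is early in both members.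

How evenly do the two bonds change? I compare the members directly. The synchronicity at the transition state of the chloro member, 0.77, is smaller than that at the transition state of the fluoro member, 0.83.

Now the end of the step. Both members close the same kind of ring, with the halogen still on C6. The reaction energy in electronic energy between the separate, relaxed molecules of the two sides at ωB97M-V/def2-TZVP//B3LYP-D3(BJ)/def2-SVP in the gas phase for the chloro member, -39.2 kcal/mol, is higher than that for the fluoro member, -46.4 kcal/mol.

A last look at the two barriers: the barrier in electronic energy above the separated molecules at B3LYP-D3(BJ)/def2-SVP in the gas phase for the fluoro member, 4.7 kcal/mol, is lower than that for the chloro member, 9.5 kcal/mol.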